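Student: How close can one come to the barrier and the saddle point geometry of this reaction with nothing but the drawn structures?

Let us begin with what the forecaster could see, and what not. It had the two reactants, `CC(C)[C:3]1([CH3:6])N=[CH:2]1` and `C[C:8]#[CH:1]`, the single product `CC(C)[C:3](/N=[CH:2]\[C:8](C)=[CH2:1])=[CH2:6]`, and the list of bonds that change. It had no number from any calculation.

Read the structures yourself before we go on. In the ring reactant, C3 and C2 share a three-membered ring with a nitrogen atom, and C2 is doubly bonded to that nitrogen. C3 also carries an isopropyl group and the methyl group whose carbon is C6, with H6 on it. The other reactant is an alkyne with a terminal carbon C1 and an inner carbon C8 that bears a methyl group. Set the product beside them. C1-H6 forms and C8-C2 forms. C6-H6 breaks and C3-C2 breaks, so the small ring is gone in the product. C3-C6 rises to a double bond, and C8-C1 drops to a double bond. The six atoms C1, H6, C6, C3, C2 and C8 make up the ring of reacting atoms at the transition state.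

Now the forecaster's reasoning. It reasoned that opening the small ring and building a conjugated chain should make the step give off energy. The forecaster argued that the barrier would nevertheless be raised by two things: a carbon-hydrogen bond of a plain methyl group must break, and the alkyne should offer no help through polarisation. It expected the ring opening to take something off the barrier that a comparable hydrogen transfer to an alkyne would have. On the position of the saddle point, the forecaster judged that the transition state should be central. It expected the hydrogen transfer to be somewhat more advanced than the new carbon-carbon bond. From this the forecaster pictured C6-H6 as stretched and expected C8-C2 to be long.

Next comes the geometry of the calculation. The saddle point shows lengths of 1.48 Å for C1-H6 and 2.17 Å for C8-C2 and 1.27 Å for C6-H6 and 1.79 Å for C3-C2 at the transition state. To say how much each bond has changed we need a convention: by bond order is meant the Wiberg bond order in the IAO basis, by charge the IAO charge, at B3LYP-D3(BJ)/def2-SVP on the data set's geometries. On the two breaking bonds: C6-H6 has made 40% of its change in bond order at the transition state, and C3-C2 has made 47% of its change in bond order. On the two forming bonds: C1-H6 has made 36% of its change in bond order, and C8-C2 has made 37% of its change in bond order. Over all of them, the four forming and breaking bonds have made 40% of their change in bond order on average. The calculation also gives a synchronicity of 0.94 at the transition state. For three of the bonds there is a plain statement: at the transition state, C1-H6, C8-C2 and C6-H6 are about equally far along.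

Then the energies, which need a convention of their own: unless something else is named, an energy here is an electronic energy at B3LYP-D3/TZVP in the gas phase, and a barrier is counted from the separate reactants, each as the data set optimised it on its own. The RGD1 data set reports no path followed from this saddle point at a DFT level; it assigned the saddle point to this reaction with a trained classifier; the energies, at B3LYP-D3/TZVP, are the set's own, and the bond orders and charges are ours, at B3LYP-D3(BJ)/def2-SVP on the set's geometries. For the forward direction the calculation gives a barrier in electronic energy at B3LYP-D3/TZVP in the gas phase (above the separate reactants, each as the data set optimised it on its own) that comes to 53.6 kcal/mol. Between the two sides it gives a reaction energy in electronic energy at B3LYP-D3/TZVP in the gas phase (between the molecules of the two sides, each as the data set optimised it on its own) that comes to -57.8 kcal/mol. For the way back it gives a reverse barrier in electronic energy at B3LYP-D3/TZVP in the gas phase (above the product as the data set optimised it on its own) that comes to 111.4 kcal/mol.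

Now we can go through the items one by one. On the position of the saddle point: the blind forecast that the transition state would be central holds: the transition state is central. On the new carbon-carbon bond: the blind forecast of 2.25 Å for C8-C2 at the transition state was 0.08 Å too long, which counts as a hit. On the carbon-hydrogen bond of the methyl group: the forecast of 1.32 Å for C6-H6 was 0.05 Å too long, which counts as a hit. On the height of the barrier: the blind forecast of 37.0 kcal/mol for the barrier in electronic energy at B3LYP-D3/TZVP in the gas phase (above the separate reactants, each as the data set optimised it on its own) was 16.6 kcal/mol too low.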